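I start with what is drawn. For the methoxymethyl member the reaction is `C[C:3](=[CH2:4])[C:5](F)=[CH2:6].COCC[CH:8]=[O:2]>>COCC[C@H:8]1[CH2:6][C:5](F)=[C:3](C)[CH2:4][O:2]1`, and for the fluoro member it is `C[C:3](=[CH2:4])[C:5](F)=[CH2:6].FC[CH:8]=[O:2]>>C[C:3]1=[C:5](F)[CH2:6][C@H:8](CF)[O:2][CH2:4]1`. The diene `[CH2:4]=[C:3](C)[C:5](=[CH2:6])F` is the partner in both. C3 carries a methyl group, C5 carries a fluorine, and C4 and C6 are the methylene ends. C8 is the aldehyde carbon, double bonded to O2. Two bonds form: C6-C8 and C4-O2. The ring that closes holds O2, C4, C3, C5, C6 and C8, so it has six atoms. In the product C3-C5 is a double bond, and C3-C4, C5-C6 and C8-O2 drop to single bonds.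

Now the one change. The aldehyde `[O:2]=[CH:8]CF` has a fluorine on the carbon bonded to C8. The aldehyde `COCCC=O` has a methoxymethyl group on that carbon. That carbon gains no bond and loses none. It stands next to a reacting atom, and the varied group sits on it. Nothing else differs.

I have three questions. What happens to the barrier? What happens to the new bond at C8? What happens to the new bond at O2?

I need a convention for the energies: unless the sentence names something else, read every energy as electronic energy at ωB97M-V/def2-TZVP on geometries from B3LYP-D3(BJ)/def2-SVP in the gas phase and every barrier as measured from the separated molecules. In the calculation, from the fluoro member to the methoxymethyl member the barrier in electronic energy above the separated molecules at ωB97M-V/def2-TZVP//B3LYP-D3(BJ)/def2-SVP in the gas phase goes up by 5.1 kcal/mol, from 21.6 kcal/mol to 26.7 kcal/mol.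

On to the two transition states. I also need a scale for bond change: bond orders are Wiberg bond orders in the IAO basis, at B3LYP-D3(BJ)/def2-SVP. The varied group stands beside C8, so I take C6-C8 now. Here, the two members are about the same in the C6-C8 distance, the mean share of their change in bond order that the two forming bonds have made and the synchronicity, all at the transition state.

Next comes the bond at the oxygen. In the optimised structures, C4-O2 at the transition state of the fluoro member, 2.11 Å, is longer than that bond at the transition state of the methoxymethyl member, 2.07 Å.

Which of the two new bonds has come further in each member? C6-C8 is further along than C4-O2 at the transition state of the fluoro member, and at the transition state of the methoxymethyl member, C6-C8 is further along than C4-O2.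

Where on the path do these saddle points stand? The transition state is central in both members.

Where does the step end? For the closed rings, the reaction energy in electronic energy between the separate, relaxed molecules of the two sides at ωB97M-V/def2-TZVP//B3LYP-D3(BJ)/def2-SVP in the gas phase for the methoxymethyl member, -27.6 kcal/mol, is higher than that for the fluoro member, -30.3 kcal/mol.

I return to the barriers once again: the barrier in electronic energy above the separated molecules at B3LYP-D3(BJ)/def2-SVP in the gas phase for the fluoro member, 15.2 kcal/mol, is lower than that for the methoxymethyl member, 21.1 kcal/mol.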